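Start with the drawing, `CC[C:7]#[N+:3][N-:1]C.CO/[CH:8]=[CH:2]/C>>CC[C:7]1=[N:3][N:1](C)[C@H:2](C)[C@H:8]1OC`: an ethyl group sits on C7, a methyl group on N1, a methoxy group on C8 and a methyl group on C2. The step drawn here, read from left to right, is a 1,3-dipolar cycloaddition of a nitrile imine to an alkene.

Partners, for later: the nitrile imine `CC[C:7]#[N+:3][N-:1]C` has C7 triply bonded to N3, with a formal plus charge on N3 and a formal minus charge on N1. The alkene `C/[CH:2]=[CH:8]/OC` is drawn with its methoxy and methyl groups trans across C8-C2. Two bonds form, C7-C8 and N1-C2. C8-C2 drops to a single bond. C7-N3 is triple in the nitrile imine and double in the product `CC[C:7]1=[N:3][N:1](C)[C@H:2](C)[C@H:8]1OC`, and neither nitrogen carries a formal charge there. That product contains a ring of five atoms, running C7, N3, N1, C2, C8. C2 and C8 are stereocentres in it, each bearing one hydrogen.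

No structure was relaxed in a solvent model: each such model acts on the gas-phase geometries as they are; all barriers rest on electronic energies from B3LYP-D3(BJ)/def2-SVP; as its zero a barrier has the separated molecules. In the gas phase this step's barrier is 6.3 kcal/mol; in a conductor-like polarizable continuum model of toluene it is 7.5 kcal/mol; that makes a shift of +1.2 kcal/mol. With 217 steps of this class counted, this change of medium moves the barrier by +1.2 kcal/mol in the median; +0.8 kcal/mol to +1.7 kcal/mol covers eight of ten steps; this step is one of the counted; it lies within that span. With a further step of the class in view, the barrier in the conductor-like model of toluene is estimated as the one in the gas phase plus 1.2 kcal/mol, plus or minus 0.5 kcal/mol, the span's greatest distance from the median; the margin is as wide as the shift scatters in the class and says nothing of a model's accuracy. Put to this step, the rule gives 6.3 kcal/mol plus 1.2 kcal/mol, or 7.5 kcal/mol: to the tenth the barrier computed in the conductor-like model of toluene; without the 1.2 kcal/mol of the rule the gap is 1.2 kcal/mol.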